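The structures of `c1ccc([N+:5](=[CH2:9])[O-:8])cc1.c1cc([C:3]#[CH:2])ccn1>>c1ccc([N:5]2[CH2:9][CH:2]=[C:3](c3ccncc3)[O:8]2)cc1` put a phenyl ring on N5, a bare methylene at C9 and a formal negative charge on O8, with a formal positive charge on N5. In the second molecule, the terminal alkyne carbon C2 bears a hydrogen, and C3 bears a pyridine ring, joined through the carbon opposite the ring nitrogen. Two new bonds, C9-C2 and O8-C3, close a ring of five atoms made of N5, C9, C2, C3 and O8, and C9-N5 drops to a single bond. The step drawn here, read from left to right, is a 1,3-dipolar cycloaddition of a nitrone to an alkyne.

The forecaster reasoned that the bare methylene at C9 would keep the barrier from being pushed up, and that the pyridine ring should help the addition. The forecaster reasoned that the reaction should run downhill since the weak alkyne pi bond would give way to new single bonds. It reasoned that the double bond kept beside the pyridine ring should add to the gain.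

Energies are given in electronic energy at ωB97M-V/def2-TZVP//B3LYP-D3(BJ)/def2-SVP in the gas phase and a barrier is counted from the separated molecules, unless something else is named. For this saddle point the calculation gives an 8.6 kcal/mol barrier at ωB97M-V/def2-TZVP//B3LYP-D3(BJ)/def2-SVP in the gas phase, in electronic energy, above the separated molecules. The blind forecast of 15.0 kcal/mol for the barrier in electronic energy above the separated molecules at ωB97M-V/def2-TZVP//B3LYP-D3(BJ)/def2-SVP in the gas phase came out 6.4 kcal/mol too high.

Vibrations enter next, and the count stands at a 9.4 kcal/mol barrier at ωB97M-V/def2-TZVP//B3LYP-D3(BJ)/def2-SVP in the gas phase, in electronic energy with zero-point energy, above the separated molecules. The enthalpy of activation is the difference in enthalpy between the transition state and the starting molecules, and it takes in zero-point and thermal vibrational energy. Its value here is a 9.2 kcal/mol barrier at ωB97M-V/def2-TZVP//B3LYP-D3(BJ)/def2-SVP in the gas phase, in enthalpy, above the separated molecules. With free energy in its place, the calculation finds a 21.0 kcal/mol barrier at ωB97M-V/def2-TZVP//B3LYP-D3(BJ)/def2-SVP in the gas phase, in free energy (harmonic, 1 atm), above the separated molecules. A change of standard state leaves a 19.1 kcal/mol barrier at ωB97M-V/def2-TZVP//B3LYP-D3(BJ)/def2-SVP in the gas phase, in free energy (harmonic, 1 M), above the separated molecules. Reworking the low modes yields a 22.6 kcal/mol barrier at ωB97M-V/def2-TZVP//B3LYP-D3(BJ)/def2-SVP in the gas phase, in free energy (low modes after Grimme, 1 atm), above the separated molecules. The same treatment at the other standard state yields a 20.7 kcal/mol barrier at ωB97M-V/def2-TZVP//B3LYP-D3(BJ)/def2-SVP in the gas phase, in free energy (low modes after Grimme, 1 M), above the separated molecules.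

So far every barrier has started from the separated molecules. The reactant end of the path offers a second starting point, the complex that the two partners form. From that minimum the same saddle point carries a 15.0 kcal/mol barrier at ωB97M-V/def2-TZVP//B3LYP-D3(BJ)/def2-SVP in the gas phase, in electronic energy, above the complex of the two partners. The corresponding figure with reworked low modes is a 16.0 kcal/mol barrier at ωB97M-V/def2-TZVP//B3LYP-D3(BJ)/def2-SVP in the gas phase, in free energy (low modes after Grimme, 1 M), above the complex of the two partners.

Beyond the saddle point the ring is closed. The step shows a -48.5 kcal/mol reaction energy at ωB97M-V/def2-TZVP//B3LYP-D3(BJ)/def2-SVP in the gas phase, in electronic energy, between the minima at the two ends of the path. The path also has a -46.9 kcal/mol reaction energy at B3LYP-D3(BJ)/def2-SVP in the gas phase, in electronic energy, between the minima at the two ends of the path. The two sides have a -54.9 kcal/mol reaction energy at ωB97M-V/def2-TZVP//B3LYP-D3(BJ)/def2-SVP in the gas phase, in electronic energy, between the separate, relaxed molecules of the two sides. The blind forecast of -36.0 kcal/mol for the reaction energy in electronic energy between the separate, relaxed molecules of the two sides at ωB97M-V/def2-TZVP//B3LYP-D3(BJ)/def2-SVP in the gas phase came out 18.9 kcal/mol too high.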